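`CN(C)C(=O)[CH:6]=[N+:2]=[N-:5].FC(F)[C:4]#[CH:9]>>CN(C)C(=O)[C@H:6]1[N:2]=[N:5][C:4](C(F)F)=[CH:9]1`

`[CH2:6]=[N+:2]=[N-:5].FC(F)[C:4]#[CH:9]>>FC(F)[C:4]1=[CH:9][CH2:6][N:2]=[N:5]1`

Each of the two reactions drawn here, read from left to right, is a 1,3-dipolar cycloaddition of a diazo compound to an alkyne.

What stays the same in both reactions is the alkyne partner and the diazo unit. The alkyne is a terminal one: C9 carries a hydrogen and C4 carries a difluoromethyl group. The diazo unit is a chain of C6, N2 and N5, drawn with a formal plus charge on N2 and a formal minus charge on N5. Two new bonds form in each reaction: C6-C9 joins the diazo carbon to the end carbon of the alkyne, and N5-C4 joins the outer nitrogen to the carbon bearing the difluoromethyl group. No bond breaks outright. C6-N2 drops to a single bond, and C9-C4 is drawn triple in the alkyne and double in the product.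

The one change sits on C6, an atom that gains a bond. In the dimethylcarbamoyl member, C6 carries a hydrogen and a dimethylcarbamoyl group, whose carbonyl carbon is bonded directly to C6, and the reactant is a diazo amide. In the hydrogen member, a second hydrogen stands in that place, and the reactant is diazomethane.

Each product is a five-membered ring of C6, N2, N5, C4 and C9, with a double bond between the two nitrogens. Its C6 is a methylene in the hydrogen member and a stereocentre bearing the amide group in the dimethylcarbamoyl member.

The geometries come from B3LYP-D3(BJ)/def2-SVP for both levels; every barrier below is an electronic energy in the gas phase; either member's barrier starts from the separated molecules; which barrier is the lower is said only for gaps over 1.0 kcal/mol.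

The dimethylcarbamoyl member comes to a barrier of 11.9 kcal/mol at B3LYP-D3(BJ)/def2-SVP, the hydrogen member to one of 9.6 kcal/mol; between the two lies a gap of 2.3 kcal/mol, the hydrogen member being the lower.

For the dimethylcarbamoyl member the barrier at B3LYP-D3(BJ)/def2-TZVP is 15.4 kcal/mol, for the hydrogen member it is 11.5 kcal/mol; between the two lies a gap of 3.9 kcal/mol, the hydrogen member being the lower.

Going from B3LYP-D3(BJ)/def2-SVP to B3LYP-D3(BJ)/def2-TZVP, the barrier of the dimethylcarbamoyl member moves by +3.5 kcal/mol, that of the hydrogen member by +1.9 kcal/mol; taken as the hydrogen member's barrier less the dimethylcarbamoyl member's, the gap is -2.3 kcal/mol at B3LYP-D3(BJ)/def2-SVP and -3.9 kcal/mol at B3LYP-D3(BJ)/def2-TZVP, a move of 1.6 kcal/mol.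

With 407 pairs of 380 reactions of this class counted, a barrier's move has a median size of 2.5 kcal/mol, a gap's move one of 0.4 kcal/mol, and eight of ten gaps move by no more than 1.0 kcal/mol; counted over the 282 pairs whose gap is called at B3LYP-D3(BJ)/def2-SVP: the same order at B3LYP-D3(BJ)/def2-TZVP in 247, the other order in 1, too close to call in 34; this pair is among those counted.

As for a further pair of this class, the gap at B3LYP-D3(BJ)/def2-SVP carries over to B3LYP-D3(BJ)/def2-TZVP as it is, within 1.0 kcal/mol in eight cases of ten; the barriers themselves move at least twice as far: 2.5 kcal/mol in the median against 0.4 kcal/mol; these numbers leave aside how near either level comes to the truth.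

This pair's own move of the gap, 1.6 kcal/mol, lies beyond the 1.0 kcal/mol that covers eight cases of ten; the pair's order holds: the hydrogen member has the lower barrier at B3LYP-D3(BJ)/def2-SVP and at B3LYP-D3(BJ)/def2-TZVP.

How often such an estimate holds was counted on some computed cases of the class; for further cases it may hold less often.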